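Which bonds change in the step `C/[C:9](=[N:2]\c1ccco1)[O:7][c:1]1ccccc1>>C[C:9]([N:2](c1ccco1)[c:1]1ccccc1)=[O:7]`, and what barrier does the calculation give for it?

In the reactant as drawn, C9 bears a methyl group, a double bond to N2 and a single bond to O7. N2 carries a furan ring, bonded through the ring carbon that stands beside the ring oxygen. O7 carries a phenyl group, and the ring carbon bonded to O7 is C1. The phenyl ring has six carbons, the furan ring four carbons and one oxygen, and neither ring bears any other substituent. As drawn, from left to right, this step is a Chapman rearrangement.

The reacting atoms are C1, O7, C9 and N2. Of the four bonds that change among them, one forms, one breaks and two change their order. C1-O7 breaks, and C1-N2 forms, so C1 exchanges its neighbour O7 for N2 while it keeps its two neighbours in the phenyl ring. O7-C9 rises to a double bond, and C9-N2 drops to a single bond. The methyl group stays on C9 and the furan ring stays on N2. No bond inside either ring changes, and no hydrogen changes its place. Reactant and product hold the same atoms, so one molecule rearranges with no partner. What is new in the product is an amide group: O7 is now a carbonyl oxygen on C9, and N2 bears three carbon substituents, the phenyl ring among them.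

Both barriers are electronic energies in the gas phase, counted from the reactant at its lowest located minimum, on geometries from B3LYP-D3(BJ)/def2-SVP. At B3LYP-D3(BJ)/def2-SVP this step's barrier is 44.5 kcal/mol, at B3LYP-D3(BJ)/def2-TZVP 42.8 kcal/mol: a move by -1.7 kcal/mol. Eight of ten of the 102 steps of its class computed alike show a move between -1.8 kcal/mol and +0.1 kcal/mol, with a median of -0.5 kcal/mol: this step lies inside that span. The class's median move, -0.5 kcal/mol, is small: what counts on a next step of this class computed alike is the allowance: the barrier at B3LYP-D3(BJ)/def2-SVP with the median added came within 1.3 kcal/mol of the barrier at B3LYP-D3(BJ)/def2-TZVP in eight of ten or more of these steps. For this step the sum is 44.0 kcal/mol and the barrier at B3LYP-D3(BJ)/def2-TZVP 42.8 kcal/mol: 1.2 kcal/mol apart, within the allowance.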